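What could the forecaster see? The two drawn structures, the list of bonds that change, and the kind of calculation that would be used. It saw no energy, no distance and no bond order. The starting material is `C[c:6]1[c:5](N)o[cH:2][cH:8]1`, a five-membered ring of one oxygen and four carbons. C5 bears the amino group and C6 the methyl group. C5 and C2 are the two carbons on either side of the ring oxygen. The product is `C[C:6]1=[CH:8][C@@H:2]2O[C@@:5]21N`.

What has to happen? A new bond C5-C2 forms across the ring. No bond is broken. With the oxygen, C5 and C2 then make a three-membered ring, and C5, C6, C8 and C2 make a four-membered ring that shares the new bond with it. In the drawings the double bond of the product lies between C6 and C8.

How high would the barrier be? The forecaster reasoned that the whole cost lies in giving up the conjugated five-membered ring for two small fused rings. It thought that a closure of this kind is electronically disfavoured in the ground state. The forecaster expected the amino group on C5 to bring the barrier down somewhat from that of an unsubstituted ring, and it expected a value still beyond thermal reach.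

Where on the path would the transition state lie? The forecaster reasoned that the product should stand high above the reactant. From that it inferred that the transition state should lie close to the product side.

How close would C5 and C2 be at that point? The forecaster expected the distance to have closed already a good part of the way from the separation across the intact ring toward a single bond.

Now the calculation, geometry to begin with. On the course of the path, the path has a single stage. The saddle point has a single imaginary frequency of 598i cm-1, and its reacting atoms C2 and C5 form a ring of three with the bridging oxygen. The calculation gives a C5-C2 distance of 1.86 Å at the transition state, against a C5-C2 distance of 1.47 Å at the product end of the path.

How much of a bond is that? A word on the scales: the bond orders are of Wiberg's kind, in the IAO basis and the charges are IAO charges, at B3LYP-D3(BJ)/def2-SVP. The calculation finds C5-C2 with a bond order of 0.43 at the transition state, and C5-C2 has covered 40% of the way to its product bond order. Around the ring it gives C5-C6 with a bond order of 0.93, C6-C8 with a bond order of 1.71 and C2-C8 with a bond order of 1.11.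

What happens to the charge on the two carbons that join? The calculation starts from C5 with a charge of 0.27 e at the reactant end of the path and C2 with a charge of -0.02 e. At the saddle point it gives C5 with a charge of 0.43 e at the transition state and C2 with a charge of -0.22 e.

What does the closure cost? The convention comes before the energies: unless something else is named, an energy here is an electronic energy at ωB97M-V/def2-TZVP on geometries from B3LYP-D3(BJ)/def2-SVP in the gas phase, and a barrier is counted from the minimum at the reactant end of the path. The calculation gives an 88.3 kcal/mol barrier in electronic energy above the minimum at the reactant end of the path at ωB97M-V/def2-TZVP//B3LYP-D3(BJ)/def2-SVP in the gas phase. For the bicyclic product it gives a reaction energy of 62.6 kcal/mol in electronic energy between the minima at the two ends of the path at ωB97M-V/def2-TZVP//B3LYP-D3(BJ)/def2-SVP in the gas phase.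

The verdicts come item by item. On the distance: the blind forecast of 1.90 Å for C5-C2 at the transition state came out 0.04 Å too long, which counts as a hit. On the place of the saddle point along the path: the blind forecast that the transition state would be late does not hold: this is an early transition state. On the energy: the blind forecast of 52.0 kcal/mol for the barrier in electronic energy above the minimum at the reactant end of the path at ωB97M-V/def2-TZVP//B3LYP-D3(BJ)/def2-SVP in the gas phase came out 36.3 kcal/mol too low.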